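`C/[C:7](=[CH:8]/[C:5](c1cccc(C#N)c1)=[O:9])[O:3][SiH3:4]`

Look at two bonds: O9-Si4 has to form and O3-Si4 has to break, in the reaction `C/[C:7](=[CH:8]/[C:5](c1cccc(C#N)c1)=[O:9])[O:3][SiH3:4]>>C[C:7](/[CH:8]=[C:5](/c1cccc(C#N)c1)[O:9][SiH3:4])=[O:3]`. The step drawn here, read from left to right, is a 1,5-shift of a silyl group between the two oxygens of a silyl enol ether of a 1,3-dicarbonyl compound.

What are you looking at in the reactant, `C/[C:7](=[CH:8]/[C:5](=[O:9])c1cccc(C#N)c1)[O:3][SiH3:4]`? You have a chain of five atoms, O3, C7, C8, C5 and O9, with the silyl group on O3 at one end. Si4 carries three hydrogens, and O3 is its one link to the chain. What sits at each carbon of the chain? C7 bears a methyl group and O3, and it has a double bond to C8. C8 bears one hydrogen and is joined to C5 by a single bond. C5 is a ketone carbon: it has a double bond to O9, and it bears a benzene ring with a cyano group meta to C5. And the two oxygens? O3 is bound to C7 and O9 to C5, with C8 between those two carbons. O9 carries nothing else in the reactant.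

Which other bonds have to change? There are four, all in the chain. C5-C8 rises to a double bond. C7-O3 rises to a double bond. O9-C5 drops to a single bond. C8-C7 drops to a single bond. What about the groups outside the chain? The methyl group, the benzene ring and the cyano group keep all their bonds.

So what is new in the product, `C[C:7](=[O:3])/[CH:8]=[C:5](\[O:9][SiH3:4])c1cccc(C#N)c1`? You now have a silyl enol ether at O9 and a methyl ketone at C7.

Electronic energies in the gas phase, barriers from the reactant at its lowest located minimum; both levels on geometries from B3LYP-D3(BJ)/def2-SVP. From B3LYP/def2-SVP to B3LYP-D3(BJ)/def2-SVP this step's barrier goes from 5.1 kcal/mol to 4.9 kcal/mol: by -0.2 kcal/mol. In its class, 100 steps computed alike, the same change comes to -0.3 kcal/mol in the median and to between -0.9 kcal/mol and +0.4 kcal/mol in eight of ten: this step lies inside that span. A small median move, -0.3 kcal/mol: what counts on a next step of this class computed alike is the allowance, 0.7 kcal/mol around the barrier at B3LYP/def2-SVP with the median added: it held in eight of ten or more of these steps. On this step itself 5.1 kcal/mol with the median added gives 4.8 kcal/mol, 0.1 kcal/mol from the 4.9 kcal/mol at B3LYP-D3(BJ)/def2-SVP: within that allowance; without the median added the miss is 0.2 kcal/mol; this step is itself among the 100 steps counted.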